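`O=Cc1ccc([C:2]#[N+:7][S-:1])cc1.[CH:3]#[CH:5]`

The bonds at stake are C2-C3 and S1-C5, still to be made, and C2-N7 and C3-C5, which stay in place but are drawn differently on the two sides of this reaction: `O=Cc1ccc([C:2]#[N+:7][S-:1])cc1.[CH:3]#[CH:5]>>O=Cc1ccc(-[c:2]2[n:7][s:1][cH:5][cH:3]2)cc1`. As drawn, from left to right, this step is a 1,3-dipolar cycloaddition of a nitrile sulfide to an alkyne.

One molecule is a benzene ring with two groups opposite each other. One group is an aldehyde, whose atoms carry no labels and whose bonds stay as drawn. The other is the nitrile sulfide unit, a chain of three atoms. In that chain, C2 is attached to the benzene ring and has a triple bond to N7, and N7 is attached to S1. As drawn, N7 carries a formal plus charge and S1 a formal minus charge. The other molecule is acetylene, with a triple bond C3-C5 and one hydrogen on each carbon. The two ends of acetylene carry the same group, so only one ring can be drawn from this pair.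

The new bond C2-C3 joins the carbon of the chain to one alkyne carbon. The new bond S1-C5 joins the sulfur end of the chain to the other alkyne carbon. C2-N7 is a triple bond in the reactant and a ring bond in the product, and C3-C5 likewise. The product has a new five-membered ring of one sulfur, one nitrogen and three carbons, and it carries no formal charges. In that ring, C2 bears the benzene ring with its aldehyde, C3 and C5 each bear a hydrogen, and N7 and S1 bear nothing further.

Counted from the separated molecules; in this class two molecules meet at the saddle point; all at B3LYP-D3(BJ)/def2-SVP in the gas phase, the geometries and harmonic frequencies too. Added here is the change in zero-point energy, the energy that a molecule's vibrations keep even at absolute zero. A correction of +0.7 kcal/mol leads from 6.3 kcal/mol in electronic energy to 7.0 kcal/mol with zero-point energy. Over 337 counted reactions of the class: a median of +0.5 kcal/mol, +0.3 kcal/mol to +0.8 kcal/mol for four in five. For a further reaction of the class: its electronic barrier plus 0.5 kcal/mol, margin 0.3 kcal/mol: enough in at least four of five counted reactions. For this reaction the sum is 6.8 kcal/mol, the computed barrier 7.0 kcal/mol: a gap of 0.2 kcal/mol, inside the margin.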